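A: Take the methoxymethyl member as drawn: `COC[C:8](=[O:1])/[CH:6]=[C:4](/C(F)(F)F)[O:9][SiH:7](C)C`. Si7 carries two methyl groups and one hydrogen, and it sits on O9. O9 sits on C4, which also bears the trifluoromethyl group. C6 links C4 to the carbonyl carbon C8, and C8 bears O1 and the methoxymethyl group.

B: And its partner in the pair?

A: The partner is `C[SiH:7](C)[O:9]/[C:4](C(F)(F)F)=[CH:6]\[C:8](C(F)F)=[O:1]`. The skeleton and the labels are the same, and a difluoromethyl group stands on C8 in place of the methoxymethyl group. The varied group therefore sits on a carbon whose own bonds change, right next to O1, the oxygen that takes up silicon.

B: What does the step do to these atoms?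

A: The step as drawn is `COC[C:8](=[O:1])/[CH:6]=[C:4](/C(F)(F)F)[O:9][SiH:7](C)C>>COC/[C:8]([O:1][SiH:7](C)C)=[CH:6]/[C:4](C(F)(F)F)=[O:9]`. O1-Si7 forms and O9-Si7 breaks. C8-C6 rises to a double bond and C4-O9 rises to a double bond. O1-C8 drops to a single bond and C6-C4 drops to a single bond. The difluoromethyl member changes the same labelled bonds.

B: What should the group on C8 do to the barrier, judging from the structures alone?

A: The forecaster reasoned that each shift would turn the ketone at C8 into a destabilized trifluoromethyl ketone at C4. The forecaster argued that the swap would be far less uphill from the already fluorinated ketone of the difluoromethyl member. The forecaster thought that the difluoromethyl group would also stabilize the charge developing on O1. The forecaster concluded that the difluoromethyl member would have the lower barrier, and it guessed the size of the gap as well.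

B: The level is ωB97M-V/def2-TZVP//B3LYP-D3(BJ)/def2-SVP in the gas phase and the energies are given in electronic energy, unless something else is named; a barrier is counted from the reactant at its lowest located minimum. On the sign of the difference, the blind forecast that the difluoromethyl member would have the lower barrier does not hold: the barrier in electronic energy above the reactant at its lowest located minimum at ωB97M-V/def2-TZVP//B3LYP-D3(BJ)/def2-SVP in the gas phase for the methoxymethyl member, 9.7 kcal/mol, is lower than that for the difluoromethyl member, 11.7 kcal/mol.

A: The blind forecast of 3.0 kcal/mol for the gap by which the difluoromethyl member would lie below the other, both barriers taken in electronic energy above the reactant at its lowest located minimum at ωB97M-V/def2-TZVP//B3LYP-D3(BJ)/def2-SVP in the gas phase, came out 5.0 kcal/mol too large.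

B: Stated from one member to the other?

A: The barrier in electronic energy above the reactant at its lowest located minimum at ωB97M-V/def2-TZVP//B3LYP-D3(BJ)/def2-SVP in the gas phase of the methoxymethyl member lies 2.0 kcal/mol below that of the difluoromethyl member.

B: Now the transition states. How long are the two bonds to Si7 in the difluoromethyl member?

A: O1-Si7 at the transition state of the difluoromethyl member, 1.98 Å, and O9-Si7, 1.95 Å, are about the same.

B: And with the methoxymethyl group on C8?

A: O1-Si7 at the transition state of the methoxymethyl member, 1.96 Å, and O9-Si7, 1.94 Å, are about the same.

B: How do the two members compare bond by bond?

A: By bond order is meant the Wiberg bond order in the IAO basis, at B3LYP-D3(BJ)/def2-SVP. The two members are about the same in the O1-Si7 distance, the O9-Si7 distance, the share of its change in bond order that O1-Si7 has made and the share of its change in bond order that O9-Si7 has made, all at the transition state.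

B: Where on the path does the saddle point stand?

A: The transition state is central in both members.

B: And where does each step end?

A: The reaction energy in electronic energy between the separate, relaxed molecules of the two sides at ωB97M-V/def2-TZVP//B3LYP-D3(BJ)/def2-SVP in the gas phase for the difluoromethyl member, 0.0 kcal/mol, and that for the methoxymethyl member, 0.7 kcal/mol, are about the same. At this level, the two lie closer together than the forecaster expected in calling the swap far less uphill for the difluoromethyl member.

B: What do the barriers come to at the geometry's own level?

A: The barrier in electronic energy above the reactant at its lowest located minimum at B3LYP-D3(BJ)/def2-SVP in the gas phase for the methoxymethyl member, 9.5 kcal/mol, is lower than that for the difluoromethyl member, 11.0 kcal/mol.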